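Let us put on the board what the forecaster could see: the two drawn structures, the list of bonds that change, the method and the medium. It saw no geometry of the saddle point and no energy. The reactant is `O=[CH:7][CH:9](C[C:4](O)=[O:8])[OH:3]` and the product is `O=[CH:7][C:4](O)(C[CH:9]=[O:3])[OH:8]`.

We read the drawings ourselves. In the reactant the formyl carbon C7 is bonded to C9, which also carries the hydroxyl oxygen O3 with H3. One methylene group stands between C9 and the acid carbon C4, whose carbonyl oxygen is O8. In the product C7 is bonded to C4, and the former H3 is bonded to O8. Between the two pictures C4-C7 forms and C7-C9 breaks. O8-H3 forms and O3-H3 breaks. C9-O3 rises to a double bond, and C4-O8 drops to a single bond. The reacting atoms form a ring of six atoms at the transition state.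

Now the forecast. The forecaster reasoned that breaking the bond from C9 to the formyl carbon with no proper leaving group should cost a great deal. It reasoned that bonding to the acid carbon should be costly too, because that carbon would give up the conjugation of its carbonyl with the hydroxyl group. The forecaster thought that the proton transfer would help on both sides. The forecaster judged that the shift of a formyl group over a saturated carbon would be geometrically awkward, and it expected a high barrier. The forecaster argued that the product should lie above the reactant, so that the transition state should be late. It therefore expected H3 to stand somewhat closer to O8 than to O3, and it guessed that both distances would be those of a shared proton.

We turn to the calculation, geometry ahead of energy. The saddle point shows lengths of 2.22 Å for C4-C7 and 1.05 Å for O8-H3 and 2.09 Å for C7-C9 and 1.52 Å for O3-H3 at the transition state. A word on definitions: charges are IAO charges and bond orders are Wiberg bond orders in the IAO basis, at B3LYP-D3(BJ)/def2-SVP on the data set's geometries. On how far the two bonds to H3 have come: O3-H3 stands at 78% of its change in bond order at the transition state, and O8-H3 stands at 76% of its change in bond order. For the two bonds to the formyl carbon, C7-C9 stands at 62% of its change in bond order, and C4-C7 stands at 30% of its change in bond order. Over all four, on average the four forming and breaking bonds stand at 62% of their change in bond order.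

Now we need energies, and the convention goes on the board: energies are given in electronic energy at B3LYP-D3/TZVP in the gas phase, unless something else is named, and a barrier is counted from the reactant as the data set optimised it on its own. The energies are the RGD1 data set's own, at B3LYP-D3/TZVP; the set assigned the saddle point to this reaction with a trained classifier and reports no path followed from it at a DFT level; bond orders and charges are ours, at B3LYP-D3(BJ)/def2-SVP on the data set's geometries. The calculation gives a barrier of 68.6 kcal/mol in electronic energy at B3LYP-D3/TZVP in the gas phase (above the reactant as the data set optimised it on its own). For the balance of the two sides it gives a reaction energy of 17.7 kcal/mol in electronic energy at B3LYP-D3/TZVP in the gas phase (between the molecules of the two sides, each as the data set optimised it on its own). For the way back it gives a reverse barrier of 50.8 kcal/mol in electronic energy at B3LYP-D3/TZVP in the gas phase (above the product as the data set optimised it on its own).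

That leaves the verdicts, item by item. On the height: the blind forecast of 48.0 kcal/mol for the barrier in electronic energy at B3LYP-D3/TZVP in the gas phase (above the reactant as the data set optimised it on its own) came out 20.6 kcal/mol too low. On the position of the saddle point: the blind forecast that the transition state would be late holds: the saddle point is late. On the forming bond to H3: the blind forecast of 1.20 Å for O8-H3 at the transition state came out 0.15 Å too long, which counts as a hit. On the breaking bond to H3: the forecast of 1.22 Å for O3-H3 came out 0.30 Å too short.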